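Which bonds have to be made and broken in the step `F[C:9]1=[CH:13][CH2:4][CH2:7][CH:12]=[CH:6]1.N#C/[CH:8]=[CH:5]\C#N>>F[c:9]1[cH:13][cH:4][cH:7][cH:12][cH:6]1.N#C[CH2:8][CH2:5]C#N`, and between which named atoms? The step drawn here, read from left to right, is a transfer of two hydrogens from a dihydroarene to an alkene, drawn as one step.

The bonds to be made are H4-C8 and H7-C5, and the bonds to be broken are H4-C4 and C7-H7. H4 passes from C4 to C8, and H7 passes from C7 to C5.

The molecule that gives up the two hydrogens, `F[C:9]1=[CH:13][CH2:4][CH2:7][CH:12]=[CH:6]1`, is a six-membered carbon ring with one fluorine substituent. Its ring runs C9, C13, C4, C7, C12, C6 and back to C9. As drawn, C9-C13 and C12-C6 are its two double bonds, and the single bond C6-C9 links them into a diene. C4 and C7 are the two saturated ring carbons, and C4-C7, C4-C13 and C7-C12 are single bonds. Fluorine stands on C9, which carries no hydrogen, while C13, C12 and C6 carry one hydrogen each. C4 and C7 carry two hydrogens each, and one of each pair, H4 on C4 and H7 on C7, is transferred.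

The molecule that takes them up, `N#C/[CH:8]=[CH:5]\C#N`, has the double bond C8-C5, with one hydrogen and one cyano group on each of C8 and C5 and the two cyano groups on the same side as drawn. C8-C5 drops to a single bond. No bond to fluorine and no bond of a cyano group stands among those that change.

New in the products are a benzene ring, `F[c:9]1[cH:13][cH:4][cH:7][cH:12][cH:6]1`, with fluorine on C9 and one hydrogen on each of C4 and C7, and a saturated chain, `N#C[CH2:8][CH2:5]C#N`, in which C8 and C5 each bear two hydrogens and a cyano group.

The geometries come from B3LYP-D3(BJ)/def2-SVP; the barriers, electronic energies in the gas phase, count from the separated molecules. 27.0 kcal/mol at B3LYP/def2-SVP, 20.5 kcal/mol at B3LYP-D3(BJ)/def2-SVP: this step's barrier moves by -6.5 kcal/mol between the two. The 33 steps of its class computed alike show -8.2 kcal/mol in the median for that change, eight of ten between -10.6 kcal/mol and -5.1 kcal/mol: this step lies inside that span. For a next step of this class computed alike: add the class's median to the barrier at B3LYP/def2-SVP and allow for 3.1 kcal/mol: in eight of ten or more of these steps the sum lay that near the barrier at B3LYP-D3(BJ)/def2-SVP. This step's own sum, 18.8 kcal/mol, misses its barrier at B3LYP-D3(BJ)/def2-SVP by 1.7 kcal/mol: within the allowance; without the median added the miss is 6.5 kcal/mol; this step is itself among the 33 steps counted. This step's barrier is better taken from ωB97M-V/def2-TZVP, which on the same geometries gives 31.3 kcal/mol.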